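`F/[CH:8]=[C:3](\c1ccccc1)[CH+:7][CH:1]=[CH2:5]`

Fluorine and one hydrogen sit on C8, a phenyl group sits on the neighbouring C3, and two hydrogens sit on C5 at the opposite end of the chain: `F/[CH:8]=[C:3](\c1ccccc1)[CH+:7][CH:1]=[CH2:5]>>F[C@@H:8]1[CH2:5][CH+:1][CH:7]=[C:3]1c1ccccc1`. The step drawn here, read from left to right, is a 4 pi electrocyclic ring closure of a pentadienyl cation. The reactant is an open chain of five carbons, running C8, C3, C7, C1, C5, with a positive charge drawn on the middle carbon C7. Two double bonds flank that charge: C3-C8 on one side and C5-C1 on the other. C7 and C1 each carry one hydrogen, so the phenyl group and the fluorine are the two substituents of the chain. The phenyl group stands on an inner carbon, directly bonded to the charged C7, while the fluorine stands on a chain end, one bond further from C7. Across C3-C8, the fluorine and the phenyl group are drawn cis. The two chain ends, C5 and C8, share no bond in the reactant. In the step, the new bond C5-C8 forms between them and closes the chain. C3-C8 drops to a single bond, and C5-C1 drops to a single bond. The product is a five-membered carbocycle made up of all five chain carbons. In it, C8 is a stereocentre bearing fluorine and one hydrogen, C5 is a ring methylene, C3 keeps the phenyl group and shares the drawn ring double bond with C7, and the positive charge is drawn on C1. The geometries come from B3LYP-D3(BJ)/def2-SVP; the barriers, electronic energies in the gas phase, count from the reactant at its lowest located minimum. From B3LYP-D3(BJ)/def2-SVP to ωB97M-V/def2-TZVP this step's barrier goes from 8.1 kcal/mol to 8.1 kcal/mol: by 0.0 kcal/mol. In its class, 87 steps computed alike, the same change comes to -2.1 kcal/mol in the median and to between -4.3 kcal/mol and -0.3 kcal/mol in eight of ten: this step lies over the upper end of that span. The barrier at B3LYP-D3(BJ)/def2-SVP with the class's median added came within 2.2 kcal/mol of the barrier at ωB97M-V/def2-TZVP in eight of ten or more of these steps: allow for as much on a next step of the class. For this step the sum is 6.0 kcal/mol and the barrier at ωB97M-V/def2-TZVP 8.1 kcal/mol: 2.1 kcal/mol apart, within the allowance; that allowance is the span's longer side: a step can lie beyond the nearer end of the span and within the allowance; with nothing added the two barriers lie 0.0 kcal/mol apart; this step is one of the 87 steps counted.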